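How far along its path does the saddle point of the step below lie, and where does that place it among the steps of its class?

At the reactant end of the path, before any bond has started to change, there stands a single bicyclic molecule, `CO[C:4]1=[CH:8][C@@H:3]2[C:11](=O)[O:5][C@H:9]1[C:7](C)=[C:10]2SC`. The step as drawn is `CO[C:4]1=[CH:8][C@@H:3]2[C:11](=O)[O:5][C@H:9]1[C:7](C)=[C:10]2SC>>CO[c:4]1[cH:8][cH:3][c:10](SC)[c:7](C)[cH:9]1.O=[C:11]=[O:5]`. The step drawn here, read from left to right, is a retro-Diels-Alder loss of carbon dioxide from the bicyclic adduct of a 2-pyrone and an alkyne.

C3 and C9 are the two bridgeheads, and each carries one hydrogen. Three bridges of two atoms each join them. One bridge is C8 and C4, joined by a double bond, with C8 bonded to C3 and C4 bonded to C9; C8 carries a hydrogen and C4 a methoxy group. The second bridge is C10 and C7, also joined by a double bond, with C10 bonded to C3 and C7 bonded to C9; C10 carries a methylthio group and C7 a methyl group. The third bridge is C11 and O5: C11 is a carbonyl carbon bonded to C3, and O5 is the ring oxygen that links C11 to C9. Next to C9 stand the methoxy-bearing C4 and the methyl-bearing C7; next to C3 stand the methylthio-bearing C10 and C8 with its hydrogen.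

Two bonds break in this step, and none forms. C3-C11 joins one bridgehead to the carbonyl carbon, and C9-O5 joins the other bridgehead to the ring oxygen. The bridge of C11 and O5 leaves as carbon dioxide, `O=[C:11]=[O:5]`, and the O5-C11 bond rises to a double bond. The six carbons C3, C8, C4, C9, C7 and C10 form a ring in the reactant, and in the product `CO[c:4]1[cH:8][cH:3][c:10](SC)[c:7](C)[cH:9]1` they form a benzene ring. No hydrogen moves. C4 and C10 lie opposite each other in that ring, so the methoxy and methylthio groups stand para to each other, and the methyl group on C7 stands next to the methylthio group. C3-C8, C3-C10, C4-C9 and C9-C7, single as drawn in the reactant, gain double-bond character. C8-C4 and C10-C7, double as drawn in the reactant, are bonds of the benzene ring in the product.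

A bond's progress is the share made of its change in Wiberg bond order from end to end of the path; the energies, electronic, in the gas phase, at B3LYP-D3(BJ)/def2-SVP, count from the minimum at the reactant end of the path. The barrier comes to 14.8 kcal/mol, the reaction energy to -49.5 kcal/mol. The saddle point in numbers: C3-C11 1.67 Å (bond order 0.73) and C9-O5 1.95 Å (bond order 0.44). At the saddle point the two breaking bonds have come 36% of their way on the mean; its class, 372 steps computed alike, has a median of 39%, with eight of ten from 36% to 41%: this step lies at the lower edge of that span, within a point of its end. Cut in two at their median reaction energy, -53.4 kcal/mol, these steps stand so: the more downhill half has its saddle points at a median of 39%, the other half at 39%: within a point of each other: in this class the two halves do not part; this step is of the less downhill half. From class to class: of the 167 classes computed alike, the third whose median reaction energies are the most downhill (-107.9 kcal/mol to -35.0 kcal/mol) has its classes' saddle points at a median of 26%, the middle third 39%, the third at the uphill end (-7.8 kcal/mol to +38.4 kcal/mol) 51%; this step's class, at -53.4 kcal/mol, is of the first third; for related steps textbooks know this direction, the more downhill the earlier the saddle point, as the Hammond postulate. Over the steps of this step's class the bond in C3-C11's place is the further along at the saddle point in 0 of every 100, the one in C9-O5's place in 83; in 17 the two are level or no call can be made; in this step C9-O5 is the further along. On a next step of this step's class allow for 3 points to either side of the class's median: eight of ten or more of its steps lie within that.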